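`O=c1o[cH:3][cH:7][cH:6][cH:2]1.C1CC1[CH:8]=[CH2:1]>>O=C1O[C@@H:3]2[CH:7]=[CH:6][C@H:2]1[C@@H:8](C1CC1)[CH2:1]2`

`O=c1o[cH:3][cH:7][cH:6][cH:2]1.Cl[CH:8]=[CH2:1]>>O=C1O[C@H:3]2[CH:7]=[CH:6][C@@H:2]1[C@H:8](Cl)[CH2:1]2`

One class holds both reactions shown: taken from left to right as drawn, either one is a Diels-Alder reaction of a 2-pyrone with an alkene.

The single change between the two structures: C8 of the alkene carries a cyclopropyl ring in the cyclopropyl member and a chlorine atom in the chloro member. Left-hand side of both members: two molecules, the pyrone and the alkene. In the pyrone, C3 is the ring carbon on the ring oxygen and C2 the ring carbon on the carbonyl carbon, with C7 and C6 between them. The alkene has its double bond between C8 and C1, and C1 is the methylene end. Right-hand side of both members: one molecule, a bicyclic lactone. C2 and C3 are its bridgeheads, linked by three bridges: C6 and C7, C8 and C1, and the ester group. New bonds: C2-C8 forms and C3-C1 forms, so two bonds form. C8-C1 drops to a single bond, and so do C2-C6 and C7-C3. C6-C7 rises to a double bond. No link between two atoms is gone. The changed group sits directly on an atom whose bonds change, on each side: on the left-hand side on the alkene carbon C8, on the right-hand side on C8 bonded to C2 and C1.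

Only the medium changes; the reaction energies stay electronic and at B3LYP-D3(BJ)/def2-SVP; one definition serves both members: right-hand side less left-hand side, taken between the separate, relaxed molecules of the two sides; reactants and products keep their gas-phase structures, and the solvent model is applied to these in a single-point calculation; reaction energies are ranked with their signs, the more negative being the lower, and not ranked at 1.0 kcal/mol or less apart.

The cyclopropyl member's reaction energy in the gas phase amounts to -25.6 kcal/mol, the chloro member's to -26.9 kcal/mol: the chloro member is lower in reaction energy by 1.3 kcal/mol.

In a conductor-like polarizable continuum model of acetonitrile, -24.7 kcal/mol is computed as the reaction energy of the cyclopropyl member, -26.4 kcal/mol as that of the chloro member; the two differ by 1.7 kcal/mol, with the chloro member the lower.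

The chloro member's reaction energy less the cyclopropyl member's equals the energy of an exchange on paper, in which the chloro member's reaction runs forwards and the cyclopropyl member's backwards.

Between the gas phase and the conductor-like model of acetonitrile the shifts in reaction energy are +0.9 kcal/mol for the cyclopropyl member, +0.5 kcal/mol for the chloro member; with its sign, the difference is -1.3 kcal/mol before and -1.7 kcal/mol after the change, 0.4 kcal/mol apart.

For this class the count runs over 178 pairs, which draw on 125 reactions: signs aside, the median is 1.0 kcal/mol for a reaction energy's shift and 0.4 kcal/mol for a difference's change, and 0.8 kcal/mol bounds the change in eight pairs out of ten; of 124 pairs with a lower member in the gas phase, that member is still the lower in the conductor-like model of acetonitrile in 115, the other one in none, and the call is too close in 9; that count includes this pair.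

Looking ahead to the next pair of this class, take the difference in the conductor-like model of acetonitrile to be its value in the gas phase: within 0.8 kcal/mol of that value eight times out of ten; the lower member stays the lower in 115 of 124 pairs that can be ranked; one reaction energy alone shifts by 1.0 kcal/mol in the median, at least double the 0.4 kcal/mol of a difference; the counts compare one setting with the other and give no verdict on the continuum model.

In this pair the difference changes by 0.4 kcal/mol, within the rule's 0.8 kcal/mol; the ranking is the same both times: the chloro member lies lower in the gas phase and in the conductor-like model of acetonitrile.

How often such an estimate holds was counted on some computed cases of the class; for further cases it may hold less often.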